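The bonds to make in `C[C:1]([CH:8]=[CH2:5])=[CH2:6].c1coc(C[CH:4]=[O:7])c1>>C[C:1]1=[CH:8][CH2:5][O:7][C@H:4](Cc2ccco2)[CH2:6]1` are C6-C4 and C5-O7. Two bonds form and none breaks outright. Around them, C4-O7 drops to a single bond, C6-C1 drops to a single bond, C8-C5 drops to a single bond, and C1-C8 rises to a double bond. In the product, C1 carries the methyl group and C4 carries the methylene that links it to the furan ring; the new ring runs C1, C8, C5, O7, C4, C6 and has six atoms. As drawn, from left to right, this step is a hetero-Diels-Alder reaction of a diene with a heterodienophile.

The saddle point and the minima on both sides were optimised at B3LYP-D3(BJ)/def2-SVP, and every other level in these notes is a single point on those geometries. At the saddle point the reacting atoms form a ring of six atoms, and the transition state is endo. How high is the barrier on these structures? How far apart do the numbers stand from level to level, and what is the reaction energy at each?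

For the record, energies are given in electronic energy at B3LYP-D3(BJ)/def2-SVP in the gas phase and a barrier is counted from the separated molecules, unless something else is named. To start, the calculation gives a barrier of 17.8 kcal/mol at B3LYP-D3(BJ)/def2-SVP in the gas phase, in electronic energy, above the separated molecules. Between the two ends of the step stands a -29.1 kcal/mol reaction energy at B3LYP-D3(BJ)/def2-SVP in the gas phase, in electronic energy, between the separate, relaxed molecules of the two sides.

Now a change of basis set alone, with the functional kept. On those geometries I get a barrier of 21.0 kcal/mol at B3LYP-D3(BJ)/def2-TZVP//B3LYP-D3(BJ)/def2-SVP in the gas phase, in electronic energy, above the separated molecules. The two ends of the step are then separated by a -23.0 kcal/mol reaction energy at B3LYP-D3(BJ)/def2-TZVP//B3LYP-D3(BJ)/def2-SVP in the gas phase, in electronic energy, between the separate, relaxed molecules of the two sides. With B3LYP-D3(BJ)/def2-SVP as the reference, B3LYP-D3(BJ)/def2-TZVP//B3LYP-D3(BJ)/def2-SVP gives a barrier, counted from the separated molecules, that is 3.2 kcal/mol higher, in electronic energy in the gas phase.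

Next on my list, again on the same geometries, comes a barrier of 25.6 kcal/mol at B3LYP/6-31G(d)//B3LYP-D3(BJ)/def2-SVP in the gas phase, in electronic energy, above the separated molecules. For the step as a whole, the entry is a -23.6 kcal/mol reaction energy at B3LYP/6-31G(d)//B3LYP-D3(BJ)/def2-SVP in the gas phase, in electronic energy, between the separate, relaxed molecules of the two sides. With B3LYP-D3(BJ)/def2-SVP as the reference, B3LYP/6-31G(d)//B3LYP-D3(BJ)/def2-SVP gives a barrier, counted from the separated molecules, that is 7.8 kcal/mol higher, in electronic energy in the gas phase.

Two other functionals remain, each with its own basis set. Taking M06-2X/6-311+G(d,p), I note a barrier of 21.5 kcal/mol at M06-2X/6-311+G(d,p)//B3LYP-D3(BJ)/def2-SVP in the gas phase, in electronic energy, above the separated molecules. Its companion for the whole step is a -31.1 kcal/mol reaction energy at M06-2X/6-311+G(d,p)//B3LYP-D3(BJ)/def2-SVP in the gas phase, in electronic energy, between the separate, relaxed molecules of the two sides. With B3LYP-D3(BJ)/def2-SVP as the reference, M06-2X/6-311+G(d,p)//B3LYP-D3(BJ)/def2-SVP gives a barrier, counted from the separated molecules, that is 3.7 kcal/mol higher, in electronic energy in the gas phase.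

The last entry, on those geometries too, is a barrier of 17.8 kcal/mol at PBE0-D3(BJ)/def2-TZVP//B3LYP-D3(BJ)/def2-SVP in the gas phase, in electronic energy, above the separated molecules. Reactants and product stand apart by a -33.3 kcal/mol reaction energy at PBE0-D3(BJ)/def2-TZVP//B3LYP-D3(BJ)/def2-SVP in the gas phase, in electronic energy, between the separate, relaxed molecules of the two sides. Against the starting level, from B3LYP-D3(BJ)/def2-SVP to PBE0-D3(BJ)/def2-TZVP//B3LYP-D3(BJ)/def2-SVP the barrier, counted from the separated molecules, moves by 0.0 kcal/mol: the two values count as about the same; both barriers are in electronic energy in the gas phase.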